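`FC(F)(F)c1cc[c:2]([S@+:6]([CH2-:7])[CH2:1][CH3:9])cc1`

H9-C7 has to form, and H9-C9 and C1-S6 have to break, in the reaction as drawn: `FC(F)(F)c1cc[c:2]([S@+:6]([CH2-:7])[CH2:1][CH3:9])cc1>>FC(F)(F)c1cc[c:2]([S:6][CH3:7])cc1.[CH2:1]=[CH2:9]`.

As drawn, from left to right, this step is an alpha',beta elimination of a free sulfonium ylide over five centres, the ylide carbon taking the beta hydrogen, giving an alkene and a sulfide.

What is the reactant? It is a sulfonium ylide, `[CH2-:7][S@+:6]([CH2:1][CH3:9])[c:2]1ccc(C(F)(F)F)cc1`, with S6 formally positive and drawn with a defined configuration. S6 bears three carbon groups. The first is the methylene C7, formally negative. The second is an ethyl group, joined through C1. The third is a benzene ring, joined through C2, with a trifluoromethyl group para to C2.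

What sits at the other reacting atoms? C9 is the methyl end of the ethyl group, and H9 is one of its three hydrogens. C1 bears two hydrogens, C9 and S6. C7 bears two hydrogens and S6.

What is new on the right? There are two molecules. In the sulfide `[CH3:7][S:6][c:2]1ccc(C(F)(F)F)cc1`, C7 bears the former H9 as its third hydrogen, and S6 is neutral with two carbon groups. In the alkene `[CH2:1]=[CH2:9]`, C9-C1 rises to a double bond, and each of these carbons is a methylene end.

The two barriers told here count from the reactant at its lowest located minimum; in this class one molecule passes through the saddle point; all at B3LYP-D3(BJ)/def2-SVP in the gas phase, the geometries and harmonic frequencies too.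

At absolute zero the vibrations still hold energy, the zero-point energy; its change up to the saddle point corrects the electronic barrier.

A correction of -2.2 kcal/mol leads from this step's barrier of 12.1 kcal/mol in electronic energy to 9.9 kcal/mol with zero-point energy.

The median of the corrections over 62 counted steps of this class is -2.2 kcal/mol; between -2.4 kcal/mol and -1.9 kcal/mol lie four of five; the step told here lies inside that range.

The electronic barrier of a further step, lowered by 2.2 kcal/mol, estimates the barrier with zero-point energy; the margin, 0.3 kcal/mol, was enough for at least four in five counted steps.

On this step the rule predicts 9.9 kcal/mol, the calculation finds 9.9 kcal/mol, 0.0 kcal/mol away, inside the margin. On the same geometries the more reliable ωB97M-V/def2-TZVP gives this step an electronic barrier of 20.6 kcal/mol.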